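`[CH:4]#[N+:9][CH2-:5].CC(=O)OC[C:7]1=[CH:2]CCC1`

Two bonds have to be made and none broken outright: C4-C7 and C5-C2 are new in `[CH:4]#[N+:9][CH2-:5].CC(=O)OC[C:7]1=[CH:2]CCC1>>CC(=O)OC[C@@:7]12CCC[C@@H:2]1[CH2:5][N:9]=[CH:4]2`. As drawn, from left to right, this step is a 1,3-dipolar cycloaddition of a nitrile ylide to an alkene. The ylide is a chain of three heavy atoms: C4 carries one hydrogen and a triple bond to N9, N9 bears a formal positive charge, and C5 at the far end is a methylene carbon with a formal negative charge. The alkene is a cyclopentene whose double bond joins C7 and C2. C7 bears the side chain, a methylene group linked through oxygen to an acetyl group, which makes an acetate ester, and C2 bears one hydrogen. C7-C2 drops to a single bond. Between C4 and N9 the drawing shows a double bond on the product side, an imine, and the formal charges on N9 and C5 are gone. The product is a bicycle of two five-membered rings sharing one bond, one of them all carbon and the other holding the nitrogen. In it C7 is a quaternary carbon, C2 a tertiary one, and the drawing gives both a defined configuration. A reaction energy here is the product side's energy less the reactant side's, taken between the separate, relaxed molecules of the two sides; the class is one in which two molecules become one; the geometries, the harmonic frequencies and the energies all come from one level, B3LYP-D3(BJ)/def2-SVP in the gas phase. This step's reaction energy: -71.9 kcal/mol in electronic energy, -65.4 kcal/mol with zero-point energy; the correction is +6.5 kcal/mol. The correction is a change in zero-point energy, the energy that every vibration keeps even at absolute zero: two molecules end as one, so free motion has turned into further vibrations, and the product side holds more zero-point energy. Class aside, over 22,029 computed steps in which two molecules become one, none larger than 28 non-hydrogen atoms, the median of the corrections is +4.5 kcal/mol and four in five fall between +3.4 kcal/mol and +5.6 kcal/mol; for a step whose class is not counted, that gives: electronic reaction energy plus 4.5 kcal/mol, margin 1.1 kcal/mol. That count is mostly of cycloadditions, though, and a whole class of any kind can lie outside its margin. Among 262 counted steps of this class the median correction is +6.1 kcal/mol; +5.6 kcal/mol to +6.6 kcal/mol holds four in five; this step's own correction lies inside that range. With the class known, add 6.1 kcal/mol to a further step's electronic reaction energy to get the one with zero-point energy, with a margin of 0.5 kcal/mol (how far that range reaches from its median); the two margins come from how far the corrections scatter; the error of the level itself is in neither. This step by the coarser rule: -67.4 kcal/mol, against -65.4 kcal/mol from the calculation, a gap of 2.0 kcal/mol, outside that rule's margin of 1.1 kcal/mol. With the class's median instead, -71.9 kcal/mol plus 6.1 kcal/mol makes -65.8 kcal/mol, 0.4 kcal/mol away from the computed -65.4 kcal/mol, inside the class's margin of 0.5 kcal/mol; of the two the class's rule lands nearer.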